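Start with what the forecaster had. It could see the structures, the bonds that change and what was asked. It could see no number from the calculation: no energy, no length, no bond order. I will keep to that order and take the drawing first.

The reaction as drawn is `CC(=O)[C:6]#[N+:4][N-:7]C.COB(OC)[C:3]#[CH:5]>>COB(OC)[c:3]1[c:6](C(C)=O)[n:4][n:7](C)[cH:5]1`.

The step drawn here, read from left to right, is a 1,3-dipolar cycloaddition of a nitrile imine to an alkyne.

Partner A is `C[N-:7][N+:4]#[C:6]C(C)=O`, which bears N4, C6 and N7, and partner B is `[CH:5]#[C:3]B(OC)OC`, which bears C3 and C5.

Now I read the atoms. C6 carries the acetyl group. N4 sits between C6 and N7. N4 bears the formal plus charge and N7 the formal minus charge. N7 carries a methyl group. In partner B, C3 and C5 share the triple bond. C3 carries the dimethoxyboryl group and C5 carries a hydrogen. On the right, C6-C3 forms. N7-C5 forms as well. A ring of five atoms closes: C3, C6, N4, N7 and C5. The acetyl group stays on C6 and the boron stays on C3. That much is plain from the drawing.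

Next, the forecaster's reasoning, from those structures alone. The forecaster reasoned that both new bonds would form in one step. It argued that the step should be strongly exergonic. It concluded that the transition state should sit early on the path. Long forming bonds would go with that.

The barrier came next. The forecaster thought the acetyl group would pull electron density out of the dipole. It assumed the empty orbital on boron would conjugate with the triple bond. It judged that both groups should make the reaction fast. From there it guessed a barrier above the complex of the two partners.

The lengths came last. The forecaster pictured the carbon end of the dipole reaching its partner first. It expected the nitrogen end to lag. It thought the acetyl group on C6 and the boron on C3 would make C6-C3 lead clearly. It guessed one length for C6-C3 and a considerably greater one for N7-C5.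

I leave the forecast there and turn to the calculation. I take one question at a time, energy first.

What follows is free energy (harmonic, 1 atm) at ωB97M-V/def2-TZVP on geometries from B3LYP-D3(BJ)/def2-SVP in the gas phase, with each barrier counted from the complex of the two partners, wherever nothing else is named.

How high is the climb? The calculation gives a 13.4 kcal/mol barrier above the complex of the two partners, in free energy (harmonic, 1 atm) at ωB97M-V/def2-TZVP//B3LYP-D3(BJ)/def2-SVP in the gas phase.

The blind forecast of 14.0 kcal/mol for the barrier in free energy (harmonic, 1 atm) above the complex of the two partners at ωB97M-V/def2-TZVP//B3LYP-D3(BJ)/def2-SVP in the gas phase proved 0.6 kcal/mol too high, which counts as a hit.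

And the other end of the path? Next comes a reaction energy of -96.8 kcal/mol between the minima at the two ends of the path, in free energy (harmonic, 1 atm) at ωB97M-V/def2-TZVP//B3LYP-D3(BJ)/def2-SVP in the gas phase.

Now the saddle point itself. The path runs in one stage. The structure there carries a single imaginary frequency of 277i cm-1. Of the stretching of the two forming bonds in the imaginary mode, C6-C3 makes up 82%.

I commit to one forming bond at a time. The optimised structure has C6-C3 at 2.34 Å at the transition state. The forecast of 2.20 Å for C6-C3 proved 0.14 Å too short, which counts as a hit.

The second forming bond stands at N7-C5 at 2.54 Å. The forecast of 2.60 Å for N7-C5 proved 0.06 Å too long, which counts as a hit.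

For scale, the ring closes with C6-C3 at 1.43 Å at the product end of the path and N7-C5 at 1.37 Å.

Lengths are one measure. Bond orders are the next.

Bond orders are Wiberg bond orders in the IAO basis and charges are IAO charges, at B3LYP-D3(BJ)/def2-SVP.

At the saddle point I read a C6-C3 bond order of 0.19 at the transition state and an N7-C5 bond order of 0.14. Inside partner A I find an N4-N7 bond order of 1.54 and a C6-N4 bond order of 1.96. Inside partner B sits a C3-C5 bond order of 2.66.

How far along is the step? C6-C3 has made 15% of its change in bond order, and N7-C5 has made 11% of its change in bond order. The two forming bonds have made 13% of their change in bond order on average.

The blind forecast that the transition state would be early holds: the saddle point is early.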